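`CN(C)C(=O)[C@@H:4](C)[CH2:8][O:2][C:6](C)=[O:5]`

C4 carries H4, a methyl group and the dimethylamide group, and its neighbour C8 is a methylene end that carries the ester oxygen O2: `CN(C)C(=O)[C@@H:4](C)[CH2:8][O:2][C:6](C)=[O:5]>>C[C:6]([OH:5])=[O:2].CN(C)C(=O)[C:4](C)=[CH2:8]`. O2 is joined to C6, which also bears a methyl group and the carbonyl oxygen O5. The step drawn here, read from left to right, is an ester pyrolysis (syn elimination of an acid from a carboxylic or carbonic ester).

H4-O5 forms; H4-C4 and C8-O2 break. C4-C8 rises to a double bond, O2-C6 rises to a double bond, and C6-O5 drops to a single bond. The reacting atoms form a ring of six atoms at the transition state, with the amide carbonyl s-trans to the forming C4-C8 double bond here.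

From the structures one would expect the new double bond to conjugate with the amide carbonyl. That conjugation should lower the barrier somewhat against a simple acetate. The forecaster reasoned that the amide carbonyl would also mildly acidify H4 and ease its transfer. The forecaster argued that the s-trans arrangement should keep the conjugation available. It judged that the barrier should sit toward the low end for this kind of elimination. For the overall energy, the forecaster reasoned that a carbon-oxygen bond and a carbon-hydrogen bond would be traded for an oxygen-hydrogen bond and a carbon-carbon pi bond. It expected that trade to be slightly uphill in electronic energy. The conjugation in the product alkene should keep the cost mild.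

Now the numbers. The level is ωB97M-V/def2-TZVP//B3LYP-D3(BJ)/def2-SVP in the gas phase and the energies are given in electronic energy, unless something else is named; a barrier is counted from the reactant at its lowest located minimum. The calculation gives a barrier of 52.9 kcal/mol in electronic energy above the reactant at its lowest located minimum at ωB97M-V/def2-TZVP//B3LYP-D3(BJ)/def2-SVP in the gas phase. The blind forecast of 42.0 kcal/mol for the barrier in electronic energy above the reactant at its lowest located minimum at ωB97M-V/def2-TZVP//B3LYP-D3(BJ)/def2-SVP in the gas phase was 10.9 kcal/mol too low.

Next, swap the level of theory: with the saddle point and the minima on both sides kept as optimised at B3LYP-D3(BJ)/def2-SVP, the barrier in electronic energy above the reactant at its lowest located minimum in the gas phase comes to 48.6 kcal/mol at B3LYP-D3(BJ)/def2-SVP, 50.5 kcal/mol at B3LYP-D3(BJ)/6-31G(d), 55.1 kcal/mol at M06-2X/6-311+G(d,p), 53.2 kcal/mol at ωB97X-D/def2-SVP and 52.9 kcal/mol at ωB97M-V/def2-TZVP. Taking the geometry's own level as the reference, going from B3LYP-D3(BJ)/def2-SVP to B3LYP-D3(BJ)/6-31G(d)//B3LYP-D3(BJ)/def2-SVP, in electronic energy in the gas phase, raises the barrier, counted from the reactant at its lowest located minimum, by 1.9 kcal/mol. Next on that reference, going from B3LYP-D3(BJ)/def2-SVP to ωB97X-D/def2-SVP//B3LYP-D3(BJ)/def2-SVP, in electronic energy in the gas phase, raises the barrier, counted from the reactant at its lowest located minimum, by 4.6 kcal/mol. Last on that reference, going from B3LYP-D3(BJ)/def2-SVP to M06-2X/6-311+G(d,p)//B3LYP-D3(BJ)/def2-SVP, in electronic energy in the gas phase, raises the barrier, counted from the reactant at its lowest located minimum, by 6.5 kcal/mol.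

The path ends with a 12.7 kcal/mol reaction energy in electronic energy between the minima at the two ends of the path at ωB97M-V/def2-TZVP//B3LYP-D3(BJ)/def2-SVP in the gas phase. The calculation also has a 12.4 kcal/mol reaction energy in electronic energy between the minima at the two ends of the path at B3LYP-D3(BJ)/def2-SVP in the gas phase. The separated products give an 18.5 kcal/mol reaction energy in electronic energy between the separate, relaxed molecules of the two sides at ωB97M-V/def2-TZVP//B3LYP-D3(BJ)/def2-SVP in the gas phase. The blind forecast of 5.0 kcal/mol for the reaction energy in electronic energy between the separate, relaxed molecules of the two sides at ωB97M-V/def2-TZVP//B3LYP-D3(BJ)/def2-SVP in the gas phase was 13.5 kcal/mol too low.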